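Start with what sits on and next to the reacting atoms in `Fc1c(F)c(F)c([C:8]([O:7][CH2:1][C:4]#[CH:9])=[CH2:5])c(F)c1F>>Fc1c(F)c(F)c([C:8](=[O:7])[CH2:5][CH:9]=[C:4]=[CH2:1])c(F)c1F`. The left side is `[CH:9]#[C:4][CH2:1][O:7][C:8](=[CH2:5])c1c(F)c(F)c(F)c(F)c1F`, and its centre is the ether oxygen O7, which holds two carbon arms. One arm begins at C8. This carbon carries a pentafluorophenyl ring and is double-bonded to C5, a terminal methylene. The ring has a fluorine on each of its carbons except the one attached to C8, so both ring positions next to that carbon bear fluorine. The other arm begins at the methylene C1, which is bonded to the alkyne carbon C4. C4 is triply bonded to C9, a terminal carbon with one hydrogen. C1 and C5 each have two hydrogens, and the fluorinated ring on C8 is the one substituent on the chain from C5 to C9 that is not a hydrogen. The right side is `[CH2:1]=[C:4]=[CH:9][CH2:5][C:8](=[O:7])c1c(F)c(F)c(F)c(F)c1F`, an aryl ketone: C8 still holds the ring and is now double-bonded to O7. C5 is a methylene between C8 and C9, C9 is double-bonded to C4, and C4 is double-bonded to C1, which is now the terminal methylene.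

As drawn, from left to right, this step is a propargyl Claisen-type [3,3]-sigmatropic rearrangement to an allene.

Comparing the two drawings gives the account of the step. C5-C9 forms and joins the two ends of the chain. O7-C1 breaks and cuts the ether link. The bonds in between are redrawn as well: C8-O7 rises to a double bond, C5-C8 drops to a single bond, and C1-C4 rises to a double bond. C4-C9 is triple on the left and double on the right. No hydrogen moves as drawn, and no bond of the fluorinated ring changes. At the saddle point the reacting atoms form a ring of six atoms: C5, C8, O7, C1, C4 and C9.

At B3LYP-D3(BJ)/def2-SVP in the gas phase: electronic energies, counted from the minimum at the reactant end of the path; a bond's progress is the share made of its change in Wiberg bond order between the path's two ends. The step has a barrier of 23.9 kcal/mol and a reaction energy of -26.0 kcal/mol. At the saddle point C5-C9 measures 2.07 Å (bond order 0.41) and O7-C1 measures 1.67 Å (bond order 0.63). The 206 steps of its class, computed alike, have a median of 39% for how far the two forming and breaking bonds have come at the saddle point, and eight of ten lie between 35% and 40%; here it is 37% on the mean: this step lies inside that span. Of these steps the half with a reaction energy of -23.6 kcal/mol or under has its saddle points at a median of 38%, the other half at 40%: in this class the bonds have come less far at the saddle points of the more downhill steps; this step is of the more downhill half. Three classes, computed alike and ordered by their median reaction energies, each with that median and, behind it, the median of how far the bonds have come at its saddle points: 207 steps of the kind an addition of a singlet carbene to an alkyne (a cyclopropene forms): -55.8 kcal/mol, 27%; this step's own class, 206 steps: -23.6 kcal/mol, 39%; 110 steps of the kind a Chugaev elimination: +5.0 kcal/mol, 46%. Within 4 points of the median of this step's class: there lie eight of ten or more of its steps, and so much a next step of the class has to allow for; less far the more downhill that next step is.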